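Bonds to make and break, straight from the drawing: `O=C(C(F)(F)F)[C:1](CCC/[CH:7]=[CH:3]/[CH:2]=[CH2:4])=[CH2:8]>>O=C(C(F)(F)F)[C@:1]12CCC[C@H:7]1[CH:3]=[CH:2][CH2:4][CH2:8]2`.

As drawn, from left to right, this step is an intramolecular Diels-Alder reaction.

Two bonds form, C4-C8 and C7-C1, both between carbons. None breaks outright: every atom keeps the partners it has on the left, and the old carbon-carbon bonds change only in type. C4-C2 drops to a single bond, C3-C7 drops to a single bond, and C8-C1 drops to a single bond. C2-C3 rises to a double bond, the one double bond left among these atoms on the right.

The left side is one open chain. C1 is doubly bonded to C8 and also bears a carbonyl group, whose carbon carries a trifluoromethyl group. A tether of three methylene groups links C1 to C7. From C7 the diene runs through C3 and C2 to C4, with C3-C7 and C4-C2 drawn double, C2-C3 drawn single, and trans geometry at C3-C7.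

The right side is one bicyclic molecule. Its six-membered ring holds C1, C7, C3, C2, C4 and C8, and its five-membered ring holds C1, C7 and the three tether carbons. The two rings share C7-C1, a new bond.

At the reacting atoms, C4 and C8 are unsubstituted methylene ends on the left. C7 bears the tether and one hydrogen, and C1 bears the tether and the carbonyl group. C1 and C7 are drawn as stereocentres on the right.

One set of geometries, optimised at B3LYP-D3(BJ)/def2-SVP, serves both levels; the energies are electronic, in the gas phase; by reaction energy is meant the difference between the reactant and the product, each at its lowest located minimum.

At B3LYP/def2-SVP this step's reaction energy is -29.4 kcal/mol; at B3LYP-D3(BJ)/def2-SVP it is -31.9 kcal/mol: the reaction energy shifts by -2.5 kcal/mol.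

Over 360 counted steps of this class, the shift has a median of -5.7 kcal/mol, eight of ten from -7.7 kcal/mol to -2.5 kcal/mol; this step is among those counted and lies at the upper end of that span.

Given a further step of the class, the estimate of the reaction energy at B3LYP-D3(BJ)/def2-SVP is the value at B3LYP/def2-SVP less 5.7 kcal/mol, give or take 3.2 kcal/mol (how far that span reaches from its median); the margin is on the shift between the two levels alone, not on how accurate either level is.

For this step the rule yields -29.4 kcal/mol less 5.7 kcal/mol, that is -35.1 kcal/mol; the value computed at B3LYP-D3(BJ)/def2-SVP is -31.9 kcal/mol; the difference, 3.2 kcal/mol, is inside the margin.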